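`CC(C)(C)[C@@H:7]1[CH:6]=[CH:9][CH2:1][N:8]=[N:3]1`

A tert-butyl group on C7 and a bare methylene at C1: those are the two carbons that hold the nitrogens in `CC(C)(C)[C@@H:7]1[CH:6]=[CH:9][CH2:1][N:8]=[N:3]1>>CC(C)(C)/[CH:7]=[CH:6]/[CH:9]=[CH2:1].[N:8]#[N:3]`. The left side is a six-membered ring with two nitrogens next to each other. C7 carries the tert-butyl group and one hydrogen, and it is bonded to N3. C1 carries two hydrogens and is bonded to N8. N3 and N8 share a double bond. The ring's other double bond lies between C6 and C9, with C6 next to C7 and C9 next to C1, and each of those two alkene carbons carries one hydrogen. C7 is also a stereocentre as drawn, the only one in the molecule.

Any synthetic chemist looks at a ring like this and asks what can leave. Here the right side of the arrow answers it: N3 and N8 go off as a molecule of dinitrogen. Two bonds break to let it go: C7-N3 and C1-N8. N8-N3 rises to a triple bond. The four carbons that remain form an open chain in the order C7, C6, C9, C1. C7-C6 rises to a double bond, C9-C1 rises to a double bond, and C6-C9 drops to a single bond. The alkene in the middle of the carbon chain gives way to a diene with a double bond at each end of the chain. The tert-butyl group stays on C7, and no bond to it changes. The stereocentre at C7 is gone in the diene, and the C7-C6 double bond is drawn trans, with the tert-butyl group and the vinyl end on opposite sides. C1 ends up as a terminal methylene. One molecule goes in and two come out.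

Energies are electronic, at B3LYP-D3(BJ)/def2-SVP; the barrier is counted from the minimum at the reactant end of the path; each number in a solvent rests on single points at the gas-phase geometries and is set against the gas phase; 0.5 kcal/mol or less counts as about the same. For the step as drawn, the calculation gives a barrier of 9.0 kcal/mol in the gas phase. With the conductor-like model, acetonitrile raises the barrier by 1.7 kcal/mol; toluene raises it by 0.9 kcal/mol. With SMD, acetonitrile raises the barrier by 2.2 kcal/mol; toluene raises it by 1.2 kcal/mol. For each solvent the two continuum models, the conductor-like one and SMD, give barriers within 0.5 kcal/mol of each other. By charge is meant the IAO charge. The labelled atoms are the ring atoms C7, C6, C9, C1, N8 and N3 as drawn: C7-N3 and C1-N8 break, C7-C6 and C9-C1 rise to double bonds, N8-N3 rises to a triple bond and C6-C9 drops to a single bond. At the transition state the labelled atoms bear about as much charge, signs aside, as at the reactant end of the path. Of every 100 steps computed alike whose labelled atoms bear about as much charge, signs aside, at the transition state, acetonitrile in the conductor-like model lowers the barrier in 51, leaves it about the same in 33 and raises it in 16: this step is one of the 16 with the higher barrier; in SMD acetonitrile raises this step's barrier.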